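`C/[CH:7]=[CH:6]/[CH:3]=[CH:1]/Cl.CC(C)OC[CH:9]=[O:8]`

Chlorine sits on C1 at one end of the conjugated chain, and a methyl group sits on C7 at the other; C3 and C6 carry only hydrogen. In the aldehyde, C9 is double-bonded to O8 and joined to a methylene group that bears an isopropoxy group. The reaction as drawn is `C/[CH:7]=[CH:6]/[CH:3]=[CH:1]/Cl.CC(C)OC[CH:9]=[O:8]>>CC(C)OC[C@@H:9]1[C@H:1](Cl)[CH:3]=[CH:6][C@H:7](C)[O:8]1`. The step drawn here, read from left to right, is a hetero-Diels-Alder reaction of a diene with a heterodienophile. Two bonds form, C1-C9 and C7-O8, and a six-membered ring closes that contains O8. C3-C6 rises to a double bond, and C1-C3, C6-C7 and C9-O8 each drop to a single bond.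

From these structures one would expect a carbonyl partner to react poorly with an ordinary diene unless activated. The forecaster reasoned that chlorine and methyl on the diene and the alkoxymethyl group on the aldehyde would polarise the reaction only moderately. The forecaster expected a barrier near the middle of the range for uncatalysed additions of aldehydes to simple dienes. The forecaster reasoned that turning two pi bonds into a carbon-carbon and a carbon-oxygen single bond would release energy. It expected less release than in an all-carbon case because the carbonyl pi bond would be strong.

Energies are given in electronic energy at ωB97M-V/def2-TZVP//B3LYP-D3(BJ)/def2-SVP in the gas phase and a barrier is counted from the separated molecules, unless something else is named. The path computed for this step runs through the endo saddle point. The calculation places the saddle point at a barrier of 21.9 kcal/mol at ωB97M-V/def2-TZVP//B3LYP-D3(BJ)/def2-SVP in the gas phase, in electronic energy, above the separated molecules. The blind forecast of 27.0 kcal/mol for the barrier in electronic energy above the separated molecules at ωB97M-V/def2-TZVP//B3LYP-D3(BJ)/def2-SVP in the gas phase proved 5.1 kcal/mol too high. Zero-point energy comes next, with a barrier of 24.2 kcal/mol at ωB97M-V/def2-TZVP//B3LYP-D3(BJ)/def2-SVP in the gas phase, in electronic energy with zero-point energy, above the separated molecules. The enthalpy count stands at a barrier of 23.2 kcal/mol at ωB97M-V/def2-TZVP//B3LYP-D3(BJ)/def2-SVP in the gas phase, in enthalpy, above the separated molecules. Harmonic free energy gives a barrier of 37.8 kcal/mol at ωB97M-V/def2-TZVP//B3LYP-D3(BJ)/def2-SVP in the gas phase, in free energy (harmonic, 1 atm), above the separated molecules. The treatment of low modes then yields a barrier of 38.6 kcal/mol at ωB97M-V/def2-TZVP//B3LYP-D3(BJ)/def2-SVP in the gas phase, in free energy (low modes after Grimme, 1 atm), above the separated molecules. The standard state is the reference pressure or concentration to which a free energy refers, and for dissolved molecules it is a concentration. The molar standard state gives a barrier of 35.9 kcal/mol at ωB97M-V/def2-TZVP//B3LYP-D3(BJ)/def2-SVP in the gas phase, in free energy (harmonic, 1 M), above the separated molecules. With the low modes treated as before, the count comes to a barrier of 36.7 kcal/mol at ωB97M-V/def2-TZVP//B3LYP-D3(BJ)/def2-SVP in the gas phase, in free energy (low modes after Grimme, 1 M), above the separated molecules.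

All of these counts begin at the separated molecules. The path itself begins at a minimum, the complex of the two partners. From that minimum the saddle point lies at a barrier of 25.2 kcal/mol at ωB97M-V/def2-TZVP//B3LYP-D3(BJ)/def2-SVP in the gas phase, in electronic energy, above the complex of the two partners. The same zero carries a barrier of 29.4 kcal/mol at ωB97M-V/def2-TZVP//B3LYP-D3(BJ)/def2-SVP in the gas phase, in free energy (harmonic, 1 M), above the complex of the two partners.

The step leads to a ring product. The path ends with a reaction energy of -20.6 kcal/mol at ωB97M-V/def2-TZVP//B3LYP-D3(BJ)/def2-SVP in the gas phase, in electronic energy, between the minima at the two ends of the path. The geometry level returns a reaction energy of -18.2 kcal/mol at B3LYP-D3(BJ)/def2-SVP in the gas phase, in electronic energy, between the minima at the two ends of the path. The two sides show a reaction energy of -31.3 kcal/mol at ωB97M-V/def2-TZVP//B3LYP-D3(BJ)/def2-SVP in the gas phase, in electronic energy, between the separate, relaxed molecules of the two sides. The blind forecast of -15.0 kcal/mol for the reaction energy in electronic energy between the separate, relaxed molecules of the two sides at ωB97M-V/def2-TZVP//B3LYP-D3(BJ)/def2-SVP in the gas phase proved 16.3 kcal/mol too high.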